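Which bonds have to be made here, and between which labelled atoms? Read them off the drawing with me: `[N-:9]=[N+:4]=[O:1].c1coc(C[C:7]#[CH:2])n1>>c1coc(C[c:7]2[o:1][n:4][n:9][cH:2]2)n1`. The step drawn here, read from left to right, is a 1,3-dipolar cycloaddition of nitrous oxide to an alkyne. Two bonds are new on the product side, O1-C7 and N9-C2. Where do those atoms sit before the step? Take the left-hand molecule, `[N-:9]=[N+:4]=[O:1]`, first: you see a chain of three atoms, N9, N4 and O1, joined by two double bonds, with a formal negative charge on N9 and a formal positive charge on N4. O1 and N9 are the two ends of that chain, and each end takes up one of the new bonds. Now the partner, `[CH:2]#[C:7]Cc1ncco1`: it is a terminal alkyne, with the triple bond between C7 and C2. C2 bears a hydrogen. C7 bears a methylene group, and through it a five-membered ring holding one oxygen and one nitrogen. What do you get on the right? The product, `c1coc(C[c:7]2[cH:2][n:9][n:4][o:1]2)n1`, has a new five-membered ring made of O1, N4, N9, C2 and C7, and it carries no formal charges. Which bonds are gone? None is lost outright. The triple bond C7-C2 and the double bonds O1-N4 and N4-N9 are all drawn as ring bonds on the product side. Both reaction energies are taken between the separate, relaxed molecules of the two sides, the reactant side's energy being taken off the product side's; everything here is at B3LYP-D3(BJ)/def2-SVP in the gas phase, the geometries and harmonic frequencies too; in this class two molecules become one; free energies are for ideal gases at 298.15 K, each species at 1 atm; the entropy term of a correction is minus that temperature times the change of entropy, so a loss of entropy gives it a plus sign. A correction of +14.6 kcal/mol leads from this step's reaction energy of -47.4 kcal/mol in electronic energy to -32.8 kcal/mol in free energy. By itself the entropy term is +12.3 kcal/mol: of two molecules' translation and rotation only one molecule's is left in the product; zero-point energy and thermal enthalpy make up the other +2.3 kcal/mol of the correction. Over all 30,148 computed steps in which two molecules become one, whatever their class, none larger than 28 non-hydrogen atoms, the correction has a median of +18.1 kcal/mol, and four in five lie between +16.0 kcal/mol and +19.8 kcal/mol; without a class to go by, the rule by the count of molecules gives the estimate: the electronic reaction energy plus 18.1 kcal/mol, with a margin of 2.1 kcal/mol. That margin comes from the classes counted, most of them cycloadditions, and does not hold for every class: many steps that join two molecules add only about 15 kcal/mol. In this one class 119 steps are counted: median correction +15.0 kcal/mol, four fifths of them between +14.5 kcal/mol and +16.3 kcal/mol; this step lies inside that range. For a further step of the class: add 15.0 kcal/mol to its electronic reaction energy to obtain the one in free energy; margin 1.3 kcal/mol (how far that range reaches from its median: at least four in five of the counted steps stay within that margin); what the margin covers is the correction's spread, not the error of a reaction energy. Worked on this step, the rule by the count of molecules gives -29.3 kcal/mol; the calculation has -32.8 kcal/mol; the two lie 3.5 kcal/mol apart, outside the count's margin of 2.1 kcal/mol. By the class's rule the estimate is -47.4 kcal/mol plus 15.0 kcal/mol, or -32.4 kcal/mol: a gap of 0.4 kcal/mol to the computed -32.8 kcal/mol, inside that rule's margin of 1.3 kcal/mol; the nearer estimate is the class's.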